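What are the barrier, the lengths of the two new bonds and the character of the transition state in the step `[CH2:8]=[NH+:5][CH2-:2].CC(C)O[CH:4]=[C:6](C)C>>CC(C)O[C@@H:4]1[CH2:2][NH:5][CH2:8][C:6]1(C)C`? The forecaster could see the structures, the bonds that change, the level and the medium, and it could see no number of the calculation. The answer takes three parts in turn: the height of the climb, the two lengths and the position of the transition state on the path.

The step drawn here, read from left to right, is a 1,3-dipolar cycloaddition of an azomethine ylide to an alkene. Partner A is `[CH2:8]=[NH+:5][CH2-:2]`, which bears C2, N5 and C8, and partner B is `C[C:6](C)=[CH:4]OC(C)C`, which bears C4 and C6. N5 stands between C2 and C8 in partner A. In partner B, C4 carries the isopropoxy group and C6 carries two methyl groups. In the drawn product `CC(C)O[C@@H:4]1[CH2:2][NH:5][CH2:8][C:6]1(C)C`, C8-C6 and C2-C4 are new bonds, and they close a five-membered ring of C2, N5, C8, C6 and C4. C6-C4 drops to a single bond, and C8-N5 drops to a single bond.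

The forecaster reasoned that partner A would be a small, electron-rich dipole with a high-lying filled orbital. It reasoned that the isopropoxy group would make partner B electron-rich as well. It judged such a pairing to be electronically mismatched, which should put the barrier above that of the same dipole with an electron-poor alkene. The two methyl groups on C6 should add to the cost of the approach of C8. Bringing two molecules together should add an entropic contribution. The forecaster concluded that the barrier in free energy would carry all of these costs.

The forecaster expected the two new bonds to form unequally. It reasoned that the oxygen on C4 would make that carbon the natural point of contact for a nucleophilic end of the dipole. The two methyl groups should shield C6. C2-C4 should therefore be distinctly shorter than C8-C6 at the transition state. The forecaster judged that both new bonds would remain long and the ring only partly built. It concluded that the transition state would be central.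

Now to the computed structures and energies. The saddle point has a single imaginary frequency of 382i cm-1. The path runs in one stage.

Energies come next: unless the sentence names something else, read every energy as free energy (harmonic, 1 atm) at ωB97M-V/def2-TZVP on geometries from B3LYP-D3(BJ)/def2-SVP in the gas phase and every barrier as measured from the separated molecules. What does the saddle point cost in electronic energy? The 8.2 kcal/mol of electronic energy to distort partner A, the 8.3 kcal/mol of electronic energy to distort partner B and the electronic interaction energy of -14.1 kcal/mol between them add up to the barrier of 2.4 kcal/mol in electronic energy above the separated molecules at B3LYP-D3(BJ)/def2-SVP in the gas phase. At B3LYP-D3(BJ)/def2-SVP, in electronic energy, the SMD (solvation model based on density) continuum model of toluene in place of the gas phase raises the barrier, counted from the separated molecules, by 1.4 kcal/mol. At B3LYP-D3(BJ)/def2-SVP, in electronic energy, the SMD (solvation model based on density) continuum model of acetonitrile in place of the gas phase raises the barrier, counted from the separated molecules, by 2.5 kcal/mol.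

Free energy is the quantity that the question asks about. On the geometries optimised at B3LYP-D3(BJ)/def2-SVP, the saddle point's and those of the minima on both sides, the barrier in free energy (harmonic, 1 atm) above the separated molecules in the gas phase comes to 16.5 kcal/mol at B3LYP-D3(BJ)/def2-SVP, 18.9 kcal/mol at ωB97X-D/6-311+G(d,p), 18.1 kcal/mol at ωB97X-D/def2-SVP, 20.5 kcal/mol at ωB97X-D/def2-TZVP and 18.8 kcal/mol at ωB97M-V/def2-TZVP. The blind forecast of 26.0 kcal/mol for the barrier in free energy (harmonic, 1 atm) above the separated molecules at ωB97M-V/def2-TZVP//B3LYP-D3(BJ)/def2-SVP in the gas phase proved 7.2 kcal/mol too high.

Turning to the geometry of the saddle point, the optimised structure has C8-C6 measuring 2.41 Å at the transition state. The forecast of 2.45 Å for C8-C6 proved 0.04 Å too long, which counts as a hit. For the other new bond, the calculation places C2-C4 measuring 2.46 Å. The forecast of 2.20 Å for C2-C4 proved 0.26 Å too short. The finished ring has C8-C6 measuring 1.57 Å at the product end of the path and C2-C4 measuring 1.54 Å.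

The last part of the question concerns the position of the saddle point on the path. For this part, the bond orders are of Wiberg's kind, in the IAO basis and the charges are IAO charges, at B3LYP-D3(BJ)/def2-SVP. The new bonds stand at a bond order of 0.26 for C8-C6 at the transition state and a bond order of 0.27 for C2-C4. The bonds already present in the partners stand at a bond order of 1.35 for C8-N5, a bond order of 1.54 for C6-C4 and a bond order of 1.30 for N5-C2. Between the partners, partner A has given up 0.07 e of charge at the transition state, and partner B has taken up 0.07 e of charge at the transition state. C8-C6 has covered 28% of the way to its product bond order at the transition state, and C2-C4 has covered 27% of the way to its product bond order. At the transition state, C8-C6 and C2-C4 are about equally far along. The two forming bonds have made 28% of their change in bond order on average at the transition state. The blind forecast that the transition state would be central does not hold: this is an early transition state.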